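Student: When these two molecules join into a ring, what happens to the bonds along the way, and how high is the climb?

Let us begin with what the drawings show. One reactant is `CC(=O)[N-:3][N+:6](C)=[CH2:9]`. In it N3 carries a formal negative charge and is attached to an acetyl group; its neighbour N6 carries a formal positive charge, bears a methyl group, and is drawn with a double bond to the methylene carbon C9. The three atoms N3, N6 and C9 make a chain with opposite formal charges on the two nitrogens. The other reactant is `C[C:2](C)=[CH2:5]`, an alkene in which C2 bears two methyl groups and C5 is a plain methylene end.

The product is `CC(=O)[N:3]1[N:6](C)[CH2:9][C:2](C)(C)[CH2:5]1`, a five-membered ring. Reading round it, N3 is bonded to N6, N6 to C9, C9 to C2, C2 to C5, and C5 back to N3. Two bonds are new. C9-C2 forms, joining the methylene carbon of the first reactant to the carbon that bears the two methyl groups. N3-C5 forms, joining the nitrogen next to the acetyl group to the methylene end of the alkene. Two bonds that were drawn double are single in the ring: C9-N6 drops to a single bond, and C2-C5 drops to a single bond as well.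

That leaves several things open that the drawings cannot tell us. Does the path run through an intermediate or not? Where on the path does the transition state lie? How long are the two new bonds at given places on the way? And how high is the barrier?

Before any numbers, two conventions. First, by bond order is meant the Wiberg bond order in the IAO basis, by charge the IAO charge. Second, energies are given in electronic energy at B3LYP-D3(BJ)/def2-SVP in the gas phase, unless something else is named, and a barrier is counted from the complex of the two partners.

On the shape of the path, the path has a single stage. Now we walk along it from the reactant end, keeping an eye on the two contacts that are to become ring bonds and on the energy. On the way up, at 26% of the stretch of the path in which the bonds change the electronic energy at B3LYP-D3(BJ)/def2-SVP in the gas phase is 9.0 kcal/mol above the complex of the two partners, with C9-C2 at 2.52 Å (bond order 0.14), N3-C5 at 2.43 Å (0.14).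

The next thing to look for is the top. In the calculation, the transition state lies at 44% of the stretch of the path in which the bonds change, and judged by how far the bond changes have come, the transition state is early. The height there comes out as a barrier of 11.8 kcal/mol in electronic energy above the complex of the two partners at B3LYP-D3(BJ)/def2-SVP in the gas phase. A single-point energy on the same geometries yields a barrier of 16.0 kcal/mol in electronic energy above the complex of the two partners at ωB97M-V/def2-TZVP//B3LYP-D3(BJ)/def2-SVP in the gas phase.

You may also ask where each new bond is midway through its change. For the carbon-carbon contact, C9-C2 reaches half of its change at 53% of the stretch of the path in which the bonds change. For the nitrogen-carbon contact, N3-C5 reaches half of its change at 60% of that stretch.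

Last, look at the product end of the path, where the five atoms are tied into the ring and the question is what lengths and bond orders the two new bonds have there and where the energy stands: at 99% of the stretch of the path in which the bonds change the electronic energy at B3LYP-D3(BJ)/def2-SVP in the gas phase is 25.6 kcal/mol below the complex of the two partners, with C9-C2 at 1.58 Å (bond order 0.94), N3-C5 at 1.63 Å (0.90).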